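The question: for `C[C:2]#[N+:9][O-:3].[CH2:7]=[O:6]>>C[C:2]1=[N:9][O:3][CH2:7][O:6]1`, which bonds between the labelled atoms have to be made, which change their order, and what barrier does the step carry, at one level of calculation and at another? As drawn, from left to right, this step is a 1,3-dipolar cycloaddition of a nitrile oxide to a carbonyl group.

The bonds to be made are C2-O6 and O3-C7. The molecule `C[C:2]#[N+:9][O-:3]` is acetonitrile oxide, a chain of three reacting atoms: C2 is triply bonded to N9, and N9 is singly bonded to O3. N9 bears a formal positive charge and O3 a formal negative charge. Beyond the chain, C2 bears a methyl group, the one substituent in this step other than hydrogen. The molecule `[CH2:7]=[O:6]` is formaldehyde: C7 is a methylene end with two hydrogens, doubly bonded to O6. Each new bond joins a carbon to an oxygen, C2 of the chain to the carbonyl oxygen O6, and the carbonyl carbon C7 to the chain's oxygen O3. Two bonds form and none breaks as drawn, and no hydrogen changes its place. C2-N9 drops to a double bond. O6-C7 drops to a single bond. N9-O3 is drawn single on both sides of the arrow. The product holds a ring of five atoms, closed by the two new bonds, in which C2 carries a double bond to N9 and C7 stands between two oxygens. The formal charges on N9 and O3 are gone, and the product is neutral at every atom as drawn.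

The geometries come from B3LYP-D3(BJ)/def2-SVP; the barriers, electronic energies in the gas phase, count from the separated molecules. +1.0 kcal/mol: by so much this step's barrier moves from B3LYP-D3(BJ)/def2-SVP, 7.6 kcal/mol, to ωB97M-V/def2-TZVP, 8.6 kcal/mol. Among the 47 steps of its class computed alike the median move is +2.2 kcal/mol; between +1.5 kcal/mol and +3.0 kcal/mol lie eight of ten: this step lies under the lower end of that span. Add the class's median to a barrier at B3LYP-D3(BJ)/def2-SVP: in eight of ten or more of these steps the sum lay within 0.8 kcal/mol of the barrier at ωB97M-V/def2-TZVP; on a next step of the class allow for as much. This step's own sum, 9.8 kcal/mol, misses its barrier at ωB97M-V/def2-TZVP by 1.2 kcal/mol: more than the allowance; taken as it is, the barrier at B3LYP-D3(BJ)/def2-SVP misses that at ωB97M-V/def2-TZVP by 1.0 kcal/mol; this step is itself among the 47 steps counted.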